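Which bonds have to be made and which have to be broken, going by the atom labels, in this reaction: `CC(=O)N(C)[CH2:1][C:2](=O)[N:4]=[N+:9]=[N-:5]>>CC(=O)N(C)[CH2:1][N:4]=[C:2]=O.[N:9]#[N:5]`? As drawn, from left to right, this step is a Curtius rearrangement. One bond has to form, C1-N4, and two have to break, C1-C2 and N4-N9.

Take the reactant, `CC(=O)N(C)[CH2:1][C:2](=O)[N:4]=[N+:9]=[N-:5]`, from its left end. You meet an acetyl group on a nitrogen atom; that nitrogen also carries a methyl group, and its third bond runs to the methylene carbon C1. C1 is bonded to the carbonyl carbon C2, and C2 bears a doubly bonded oxygen and a chain of three nitrogen atoms. What does that chain look like? N4 sits on C2, N9 stands in the middle with a formal plus charge, and N5 stands at the end with a formal minus charge. N4-N9 and N9-N5 are both drawn as double bonds. This is an acyl azide, and you will find no ring in it.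

What sits at the reacting carbon C1? Two hydrogen atoms, the amide nitrogen and C2. The acetyl group and the methyl group appear in the product just as they are drawn in the reactant.

Now turn to the product side. In `CC(=O)N(C)[CH2:1][N:4]=[C:2]=O`, C1 bears N4 in place of C2, and C2-N4 rises to a double bond, which gives an isocyanate group with C2 still holding its oxygen. N9 and N5 depart as `[N:9]#[N:5]`, in which N9-N5 is drawn as a triple bond.

Both barriers are electronic energies in the gas phase, counted from the reactant at its lowest located minimum, on geometries from B3LYP-D3(BJ)/def2-SVP. 32.6 kcal/mol at M06-2X/def2-TZVP, 29.7 kcal/mol at ωB97M-V/def2-TZVP: this step's barrier moves by -2.9 kcal/mol between the two. Over 203 steps of the class, computed alike, that change has a median of -3.8 kcal/mol; its middle eight tenths run from -4.3 kcal/mol to -3.4 kcal/mol: this step lies over the upper end of that span. A next step of this class computed alike: its barrier at M06-2X/def2-TZVP plus the class's median, give or take 0.5 kcal/mol, is what to expect at ωB97M-V/def2-TZVP: it held in eight of ten or more of these steps. On this step itself 32.6 kcal/mol with the median added gives 28.8 kcal/mol, 0.9 kcal/mol from the 29.7 kcal/mol at ωB97M-V/def2-TZVP: outside that allowance.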